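Which bonds change in this step, and what stands on each side of it?

Look at the groups on the reacting atoms in `c1cncc([C@H:5]2[CH:6]=[CH:8][O:9]2)c1>>c1cncc(/[CH:5]=[CH:6]\[CH:8]=[O:9])c1`. C5 carries one hydrogen and a pyridine ring, joined through a ring carbon that has one further ring carbon between it and the ring nitrogen. C6 and C8 carry one hydrogen each, and O9 carries no group at all. As drawn, from left to right, this step is a four-electron ring opening of a 2H-oxete.

The molecule on the left holds a four-membered ring of one oxygen and three carbons, with one double bond in it. Its atoms run C5, C6, C8, O9 and back to C5, with the double bond at C8-C6. C5 is the one stereocentre of this molecule. The molecule on the right is an open-chain aldehyde with C8 as its carbonyl carbon and no stereocentre. The pyridine ring on C5 and the aldehyde group on C6 are drawn cis across the C6-C5 double bond. O9-C5 breaks, and no new pair of atoms is joined. C8-C6 drops to a single bond. O9-C8 rises to a double bond, and C6-C5 rises to a double bond.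

A reaction energy is the difference between the reactant and the product, each at its lowest located minimum; the comparison is of electronic energies in the gas phase; one set of geometries, optimised at B3LYP-D3(BJ)/def2-SVP, serves both levels. This step's reaction energy is -31.0 kcal/mol at B3LYP-D3(BJ)/def2-SVP and -22.9 kcal/mol at ωB97M-V/def2-TZVP: a shift of +8.1 kcal/mol. Over 319 counted steps of this class, the shift has a median of +4.3 kcal/mol, eight of ten from +2.6 kcal/mol to +5.8 kcal/mol; this step is among those counted and lies over that span. As to a further step of the class, the estimate of the reaction energy at ωB97M-V/def2-TZVP is the value at B3LYP-D3(BJ)/def2-SVP plus 4.3 kcal/mol, with a margin of 1.7 kcal/mol, as far as that span reaches from the median; such a margin covers the move from one level to the other and says nothing of the error left at the second. This step by the rule: -31.0 kcal/mol plus 4.3 kcal/mol comes to -26.7 kcal/mol; the calculation at ωB97M-V/def2-TZVP has -22.9 kcal/mol, 3.8 kcal/mol away, outside the margin.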